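A: The forecaster had the drawn structures, the list of bonds that change and the question put to it. It had no calculated number of any kind. Here is the step as it was drawn: `c1n(ccn1)-c1ccc(-c2cn[c:8]([O-:4])c(C#N)c2C)cc1.C=C[CH2:9][Br:2]>>c1cc(-c2cn[c:8](c(C#N)c2C)[O:4][CH2:9]C=C)ccc1-n1ccnc1.[Br-:2]`

B: What kind of step is that?

A: What happens here is an SN2 attack on an alkyl halide by an aryloxide.

B: Read the drawing for me.

A: O4 carries the negative charge and sits on C8 of the ring. C9 carries Br2 and a vinyl group. O4-C9 forms and C9-Br2 breaks.

B: What did the forecaster make of the oxygen?

A: It reasoned that O4 was a weak nucleophile for an oxyanion. The forecaster thought the charge was spread into the ring and onto the ring nitrogen and the cyano group. The aryl substituent was expected to add further stabilisation. All of that should raise the barrier.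

B: And the bromide partner?

A: The forecaster argued that C9 was a good electrophile. The neighbouring vinyl group should stabilise the transition state. Bromide should be an excellent leaving group. The forecaster concluded that these opposing pulls would offset each other in part.

B: What about the two changing bonds?

A: The forecaster expected C9-Br2 to be stretched well beyond its normal length. It thought O4-C9 would have a length typical of an anionic oxygen attacking a carbon that carries bromide.

B: Good. Turn to the calculation, and tell me what stands behind its numbers.

A: The energies and coordinates were taken from OrbMol v2, a neural network potential. Energies are gas-phase free energy (298 K and 1 atm, low modes treated after Grimme), counted from the complex of the two partners, save where noted. GFN2-xTB supplied the Wiberg bond orders and the charges.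

B: How high is the barrier?

A: This step carries a barrier of 15.9 kcal/mol; the blind guess of 13.0 kcal/mol for the barrier proved 2.9 kcal/mol too low. The path began from a single starting conformer.

B: What does the geometry at C9 look like?

A: The saddle point has O4-C9-Br2 at 166° in the transition state.

B: And how far have the bonds changed in that structure?

A: Its two drawn bonds show O4-C9 with a bond order of 0.30 at the transition state and C9-Br2 with a bond order of 0.45. The oxygen's bond to the ring shows C8-O4 with a bond order of 1.43.

B: Give me the distances, beginning with the bond that forms.

A: The optimised saddle point has O4-C9 of length 2.02 Å at the saddle, and the forecast of 2.02 Å for O4-C9 came out right to the printed digit. The product has O4-C9 at 1.44 Å at the path's product end.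

B: And the bond that breaks?

A: The reactant has C9-Br2 measuring 1.98 Å at the reactant end, and the saddle point has C9-Br2 of length 2.52 Å in the transition state. The forecast of 2.38 Å for C9-Br2 came out 0.14 Å too short. The potential was trained to match ωB97M-V with def2-TZVPD.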